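Look at what is drawn: `Clc1ccc([N:5]=[N+:8]=[N-:1])cc1.C[C:9]#[C:3]c1ccco1>>C[c:9]1[n:1][n:8][n:5](-c2ccc(Cl)cc2)[c:3]1-c1ccco1`. Which groups sit on the reacting atoms? N5 is the azide nitrogen that carries the benzene ring, and that ring has a chlorine opposite the azide. N8 stands in the middle of the azide, and N1 is its bare end. On the alkyne, C3 carries a furan ring and C9 carries a methyl group. Two bonds form, N5-C3 and N1-C9. The product is a five-membered ring of three nitrogens and two carbons. As drawn, from left to right, this step is a 1,3-dipolar cycloaddition of an azide to an alkyne.

What should the barrier look like from the structures alone? The forecaster reasoned that the chlorinated aryl group would pull electron density out of the azide. It expected the furan to make the alkyne a better donor, and that this pairing should narrow the frontier gap. Against that, the forecaster argued that an alkyne with substituents on both ends would be a sluggish partner. It thought the triple bond would have to bend toward the product geometry. The aryl group on N5 would also have to twist against the furan on C3, which should cost a little. And the energy of the whole step? The forecaster reasoned that the step should run strongly downhill, with two pi bonds traded for two sigma bonds. It expected the new ring to gain stabilisation, and that the azide's lost stabilisation should offset this only in part.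

So how high is the climb? Unless something else is named, barriers are counted from the separated molecules and given in electronic energy, in the gas phase, at ωB97M-V/def2-TZVP//B3LYP-D3(BJ)/def2-SVP. For this saddle point the calculation arrives at a 19.7 kcal/mol barrier in electronic energy above the separated molecules at ωB97M-V/def2-TZVP//B3LYP-D3(BJ)/def2-SVP in the gas phase. The blind forecast of 24.0 kcal/mol for the barrier in electronic energy above the separated molecules at ωB97M-V/def2-TZVP//B3LYP-D3(BJ)/def2-SVP in the gas phase turned out 4.3 kcal/mol too high.

What do other levels give? With the saddle point and the minima on both sides kept as optimised at B3LYP-D3(BJ)/def2-SVP, the barrier in electronic energy above the separated molecules in the gas phase comes to 13.6 kcal/mol at B3LYP-D3(BJ)/def2-SVP, 20.3 kcal/mol at B3LYP/6-31G(d), 14.0 kcal/mol at PBE0-D3(BJ)/def2-SVP, 16.9 kcal/mol at PBE0-D3(BJ)/def2-TZVP and 19.7 kcal/mol at ωB97M-V/def2-TZVP. Now take the shifts one at a time. Going from B3LYP-D3(BJ)/def2-SVP to B3LYP/6-31G(d)//B3LYP-D3(BJ)/def2-SVP, in electronic energy in the gas phase, raises the barrier, counted from the separated molecules, by 6.7 kcal/mol. Then, going from B3LYP-D3(BJ)/def2-SVP to PBE0-D3(BJ)/def2-SVP//B3LYP-D3(BJ)/def2-SVP, in electronic energy in the gas phase, moves the barrier, counted from the separated molecules, by 0.4 kcal/mol: the two values count as about the same. In the same way, going from B3LYP-D3(BJ)/def2-SVP to PBE0-D3(BJ)/def2-TZVP//B3LYP-D3(BJ)/def2-SVP, in electronic energy in the gas phase, raises the barrier, counted from the separated molecules, by 3.3 kcal/mol.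

And the medium? At B3LYP-D3(BJ)/def2-SVP, in electronic energy, a conductor-like polarizable continuum model of acetonitrile in place of the gas phase raises the barrier, counted from the separated molecules, by 2.3 kcal/mol. Alongside that, at B3LYP-D3(BJ)/def2-SVP, in electronic energy, the SMD (solvation model based on density) continuum model of acetonitrile in place of the gas phase raises the barrier, counted from the separated molecules, by 1.6 kcal/mol. Turning to the other solvent, at B3LYP-D3(BJ)/def2-SVP, in electronic energy, a conductor-like polarizable continuum model of toluene in place of the gas phase raises the barrier, counted from the separated molecules, by 1.3 kcal/mol. Finally, at B3LYP-D3(BJ)/def2-SVP, in electronic energy, the SMD (solvation model based on density) continuum model of toluene in place of the gas phase moves the barrier, counted from the separated molecules, by 0.7 kcal/mol: the two values count as about the same.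

Where does the step lead? You get a reaction energy that comes to -63.2 kcal/mol in electronic energy between the minima at the two ends of the path at ωB97M-V/def2-TZVP//B3LYP-D3(BJ)/def2-SVP in the gas phase. You also find a reaction energy that comes to -58.6 kcal/mol in electronic energy between the minima at the two ends of the path at B3LYP-D3(BJ)/def2-SVP in the gas phase. The step shows a reaction energy that comes to -69.7 kcal/mol in electronic energy between the separate, relaxed molecules of the two sides at ωB97M-V/def2-TZVP//B3LYP-D3(BJ)/def2-SVP in the gas phase. The blind forecast of -56.0 kcal/mol for the reaction energy in electronic energy between the separate, relaxed molecules of the two sides at ωB97M-V/def2-TZVP//B3LYP-D3(BJ)/def2-SVP in the gas phase turned out 13.7 kcal/mol too high.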